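Let us read the bonds that change straight off the drawing: `C[C:7](C)=[C:1](C)[C@@:5](C)(N)[OH:8]>>C[C:7](C)([OH:8])/[C:1](C)=[C:5](/C)N`. On the left we have a tetrasubstituted alkene whose neighbouring carbon carries a methyl, an amino group and a hydroxyl group. On the right the hydroxyl group sits at the other end of the three-carbon chain, and the double bond now lies next to the amino group. C7-O8 forms and C5-O8 breaks, and the reacting atoms close a ring of four at the transition state.

The Wiberg bond orders (IAO basis, at B3LYP-D3(BJ)/def2-SVP) of the bonds that change, each at the reactant end of the path, at the transition state and at the product end: C7-O8 0.00, 0.25, 0.92; C5-O8 0.92, 0.21, 0.01; C1-C7 1.83, 1.49, 0.97; C5-C1 0.96, 1.26, 1.71. The hydroxyl oxygen leaves the carbon that bears the amino group and arrives at the carbon that bears two methyl groups, and among the bonds that form or break the one furthest along at the transition state is C5-O8, which breaks, at 77% of its change in bond order; the one least far along is C7-O8, which forms, at 27%. Over the bonds that form or break (C7-O8 and C5-O8), and not over those that only change their order, the synchronicity at the transition state comes to 0.52; at 1 all of them would have gone through the same share of their change in bond order.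

Atom by atom, the IAO charge, at B3LYP-D3(BJ)/def2-SVP, in e at the reactant end of the path, the transition state, the product end: C7 0.02, 0.17, 0.24; C1 -0.02, -0.07, -0.11; C5 0.32, 0.27, 0.12; O8 -0.55, -0.87, -0.54. O8 is the oxygen of the migrating hydroxyl group, still bonded to its hydrogen at both ends of the path, and O8 is more negative at the transition state than at either end of the path: by 0.32 e than at the reactant end, by 0.33 e than at the product end. C7 is the alkene carbon with the two methyl groups, the place where the hydroxyl group lands, and among the labelled atoms C7 has become more positive by 0.15 e on the way to the transition state, more than any other. Reactant end of the path, transition state, product end: in that order, the sum of the Wiberg orders of the changing bonds that end at one atom: O8 (C7-O8 and C5-O8): 0.92, 0.46, 0.93, the transition state's the lowest of the three; C7 (C7-O8 and C1-C7): 1.83, 1.74, 1.89, the transition state's neither the lowest nor the highest of the three by as much as 0.10. Where a labelled atom with two or more changing bonds is more negative at the transition state than at either end of the path, the sum of these bonds' orders is lowest at the transition state, by 0.10 or more against both ends, in 95 of every 100 such atoms in the steps computed for this set as this one was, neither lowest nor highest by that much in 5, and highest in 0; O8 belongs to the 95 with the lowest sum at the transition state.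

For this passage of the hydroxyl group across the three-carbon chain, through the ring of four atoms, the calculation finds a barrier in electronic energy above the minimum at the reactant end of the path at ωB97M-V/def2-TZVP//B3LYP-D3(BJ)/def2-SVP in the gas phase that comes to 56.3 kcal/mol.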